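On the left of `CC[C@@:6]1(C2CC2)[CH2:1][C:8](=O)[O:2]1>>CC[C:6](C1CC1)=[CH2:1].O=[C:8]=[O:2]`, C6 carries an ethyl group and a cyclopropyl group, and right beside it stands C1, a plain methylene with two hydrogens. The step drawn here, read from left to right, is a loss of carbon dioxide from a beta-lactone ([2+2] cycloreversion to an alkene).

The starting molecule `CC[C@@:6]1(C2CC2)[CH2:1][C:8](=O)[O:2]1` is built around a four-membered ring, and the ring runs C6, C1, C8, O2 and back to C6. C6 bears no hydrogen: its four bonds go to the ethyl group, the cyclopropyl group, C1 and O2, and it is drawn as a stereocentre with a defined configuration. C8 is the carbonyl carbon, with a double bond to an oxygen outside the ring and single bonds to C1 and O2. O2 is the ring oxygen, bridging C8 and C6. No atom carries a formal charge on either side of the arrow.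

One molecule goes in and two come out. Two bonds break, C1-C8 and C6-O2, and these are opposite edges of the ring. C1-C6 rises to a double bond, and O2-C8 rises to a double bond. The ethyl group and the cyclopropyl ring take part in none of these changes as drawn.

In the alkene `[CH2:1]=[C:6](CC)C1CC1`, C6 holds the ethyl and cyclopropyl groups at one end of the new double bond and is no longer a stereocentre, while C1 is a methylene end. In `O=[C:8]=[O:2]`, C8 bears O2 and the old carbonyl oxygen.

Both barriers are electronic energies in the gas phase, counted from the reactant at its lowest located minimum, on geometries from B3LYP-D3(BJ)/def2-SVP. This step's barrier is 31.4 kcal/mol at B3LYP-D3(BJ)/def2-SVP and 35.6 kcal/mol at ωB97M-V/def2-TZVP: it moves by +4.2 kcal/mol. Among the 166 steps of its class computed alike the median move is +6.4 kcal/mol; between +4.3 kcal/mol and +8.0 kcal/mol lie eight of ten: this step lies under the lower end of that span. The barrier at B3LYP-D3(BJ)/def2-SVP with the class's median added came within 2.1 kcal/mol of the barrier at ωB97M-V/def2-TZVP in eight of ten or more of these steps: allow for as much on a next step of the class. Held against this step: the sum, 37.8 kcal/mol, lies 2.2 kcal/mol from the barrier at ωB97M-V/def2-TZVP, 35.6 kcal/mol: outside the allowance.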